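Look at the reactant, `[H]/[N:7]=[C:9](/[C:2](=O)O)[C:1](N)=[C:6]=[NH:5]`, and read off what sits where. C2 is the carbon of a carboxylic acid group, and it hangs on C9. C9 is also doubly bonded to the imine nitrogen N7 and singly bonded to C1. C1 bears an amino group and is doubly bonded to C6, which in turn is doubly bonded to N5, so two double bonds meet at C6.

Now the product, `[H]/[N:5]=[C:6](\[C:2](=O)O)[C:1](N)=[C:9]=[NH:7]`. What has changed? C2-C9 breaks and C2-C6 forms. C9-C1 rises to a double bond, and C1-C6 drops to a single bond. The acid group now stands on C6, and the pair of cumulated double bonds now meets at C9. Count the atoms involved: C2, C9, C1 and C6 make a ring of four at the saddle point.

What would you say with only the drawings before you? The forecaster mistook the product for the same compound as the reactant with the two chain termini exchanged; the connectivity is the same, but the imine is drawn E in the reactant and Z in the product. It reasoned that C2 should therefore be held by C9 and C6 alike at the saddle point, that both contacts should be stretched beyond an ordinary single bond by the same amount, and that neither should be further changed than the other. On the height of the barrier, the forecaster argued that a carbon group should be a poor migrating group in a four-centre arrangement. It thought that the amino group on C1 and the two nitrogen atoms might ease the shift somewhat.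

How long are the two contacts to C2? The calculation gives 1.89 Å for C2-C6 and 1.87 Å for C2-C9 at the transition state. For the new bond, the forecast of 2.05 Å for C2-C6 came out 0.16 Å too long. For the old bond, the forecast of 2.05 Å for C2-C9 came out 0.18 Å too long.

How far has each bond come? A word on the measures: the charges are IAO charges and the bond orders are of Wiberg's kind, in the IAO basis, at B3LYP-D3(BJ)/def2-SVP on the data set's geometries. On these measures the calculation gives C2-C6 with a bond order of 0.47 at the transition state and C2-C9 with a bond order of 0.48. As shares of the whole change, C2-C6 has made 49% of its change in bond order, and C2-C9 has made 49% of its change in bond order. The blind forecast that the two bonds would be equally far along at the transition state stays open: the calculation does not settle it. What about the chain under the migrating carbon? The calculation gives C9-C1 with a bond order of 1.25 at the transition state and C1-C6 with a bond order of 1.24. As for where the saddle point lies between the two sides, this is a central transition state.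

Now you need energies, and a convention for them: energies are given in electronic energy at B3LYP-D3/TZVP in the gas phase, unless something else is named, and a barrier is counted from the reactant as the data set optimised it on its own. The energies are the RGD1 data set's own, at B3LYP-D3/TZVP; the set assigned the saddle point to this reaction with a trained classifier and reports no path followed from it at a DFT level; bond orders and charges are ours, at B3LYP-D3(BJ)/def2-SVP on the data set's geometries.

How high is the climb? The calculation gives a barrier of 54.8 kcal/mol in electronic energy at B3LYP-D3/TZVP in the gas phase (above the reactant as the data set optimised it on its own). Against that figure, the blind forecast of 46.0 kcal/mol for the barrier in electronic energy at B3LYP-D3/TZVP in the gas phase (above the reactant as the data set optimised it on its own) came out 8.8 kcal/mol too low.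

How do the two sides compare? The calculation gives a reaction energy of 0.0 kcal/mol in electronic energy at B3LYP-D3/TZVP in the gas phase (between the molecules of the two sides, each as the data set optimised it on its own). And the way back? For that direction the calculation gives a reverse barrier of 54.8 kcal/mol in electronic energy at B3LYP-D3/TZVP in the gas phase (above the product as the data set optimised it on its own).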